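In `[BH3-:8][NH3+:1].CC(C)(F)[CH:9]=[O:6]>>[BH2:8][NH2:1].CC(C)(F)[CH2:9][OH:6]`, H1-O6 and H8-C9 have to be made and H1-N1 and B8-H8 have to be broken: H8 goes from boron B8 to carbon C9, and H1 goes from nitrogen N1 to oxygen O6. C9-O6 drops to a single bond. The hydrogen source is ammonia borane, in which B8 and N1 are joined directly; B8 carries three hydrogens and a formal negative charge, and N1 carries three hydrogens and a formal positive charge. H8 is one of the hydrogens on B8, and H1 is one of those on N1. The other molecule is an aldehyde: C9 is the formyl carbon, bearing one hydrogen and doubly bonded to O6, and the saturated carbon next to it bears a fluorine and two methyl groups. The new alcohol has C9 bearing the former H8 and O6 bearing the former H1, while B8 and N1 end with two hydrogens each and no formal charge.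

41 reactions that we have computed ourselves make up a card (the numbers of one class's reactions, counted together) of this reaction's class: each is, as drawn, a transfer of two hydrogens from an amine borane to a carbonyl group; these reactions all pair ammonia borane with an aldehyde whose formyl group stands on a saturated carbon, or a ketone, or an amine borane with formaldehyde, an aldehyde whose formyl group stands on a saturated carbon, or a ketone; their size: 8 to 11 non-hydrogen atoms in all. Measured from the separated molecules, every barrier here is an electronic energy at ωB97M-V/def2-TZVP//B3LYP-D3(BJ)/def2-SVP in the gas phase. The card's median barrier is 3.4 kcal/mol, and eight of ten of its barriers lie between 1.3 kcal/mol and 7.8 kcal/mol. The card's test on itself: each member is left out in turn and given the median of the others; the mean absolute error is 2.3 kcal/mol, and 46% of the estimates lie within two kcal/mol. For this reaction, left out of the count, the card says 3.6 kcal/mol. The barrier that the calculation finds for this reaction is 2.1 kcal/mol. Against the card's middle eight tenths this barrier lies inside the span. The estimate missed by 1.5 kcal/mol, too high; that is smaller than the card's mean error of 2.3 kcal/mol. At the saddle point, in eight of ten of the card's reactions H1-O6 measures between 1.31 Å and 1.44 Å; the card's estimate is 1.38 Å, the calculated length 1.41 Å; in eight of ten of the card's reactions H8-C9 measures between 1.37 Å and 1.42 Å; the card's estimate is 1.40 Å, the calculated length 1.43 Å; in eight of ten of the card's reactions H1-N1 measures between 1.11 Å and 1.18 Å; the card's estimate is 1.14 Å, the calculated length 1.12 Å; in eight of ten of the card's reactions B8-H8 measures between 1.35 Å and 1.38 Å; the card's estimate is 1.36 Å, the calculated length 1.35 Å.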